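`Br[C:1]#[N+:7][O-:3].C[C:4](c1ncco1)=[S:2]>>C[C@:4]1(c2ncco2)[O:3][N:7]=[C:1](Br)[S:2]1`

`Br[C:1]#[N+:7][O-:3].C[C:4](C)=[S:2]>>C[C:4]1(C)[O:3][N:7]=[C:1](Br)[S:2]1`

Read from left to right, both reactions drawn here are of one class: each is a 1,3-dipolar cycloaddition of a nitrile oxide to a thiocarbonyl group.

Same in both: the nitrile oxide, with bromine on C1, C1 triple-bonded to N7 and N7 bonded to O3; N7 carries the formal plus charge, O3 the formal minus. Also the same: the partner's thiocarbonyl group, C4 double-bonded to S2, with one methyl group on C4. Two bonds form, in the oxazol-2-yl member and the methyl member alike: C1-S2 and O3-C4. Nothing is drawn as breaking. S2-C4 drops to a single bond, and C1-N7, triple in the nitrile oxide, is drawn as a double bond in the product.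

The one change is on C4. The oxazol-2-yl member has an oxazol-2-yl ring there: five ring atoms, three carbons, one oxygen and one nitrogen, attached through the carbon between the oxygen and the nitrogen. The methyl member has a second methyl group there. So the varied group stands directly on a reacting atom.

Each product is a five-membered ring running C4, O3, N7, C1, S2, with bromine still on C1. In the oxazol-2-yl member's product, C4 holds a methyl group and the oxazol-2-yl ring and is drawn with one defined configuration. In the methyl member's product, C4 holds two methyl groups.

Both levels are asked on one set of geometries, optimised at B3LYP-D3(BJ)/def2-SVP; no lower barrier is named where the two lie within 1.0 kcal/mol; electronic energy and the gas phase hold for every barrier here; the two barriers have one kind of zero: the separated molecules. At M06-2X/def2-TZVP the calculation gives 6.7 kcal/mol for the oxazol-2-yl member and 5.6 kcal/mol for the methyl member, a gap of 1.1 kcal/mol with the methyl member as the lower. The barriers at ωB97M-V/def2-TZVP are 4.2 kcal/mol for the oxazol-2-yl member and 3.1 kcal/mol for the methyl member: the methyl member has the lower one, by 1.1 kcal/mol. The oxazol-2-yl member's barrier moves by -2.5 kcal/mol from M06-2X/def2-TZVP to ωB97M-V/def2-TZVP, the methyl member's by -2.5 kcal/mol: taken as the methyl member's barrier less the oxazol-2-yl member's, the gap is -1.1 kcal/mol before the change and after, no move to the tenth. For the 50 pairs counted in this class, which 46 reactions make up, a single barrier moves by a median of 2.2 kcal/mol, the gap of a pair by a median of 0.3 kcal/mol, signs left aside; eight of ten gaps keep within 0.7 kcal/mol; among the 31 pairs with a called gap at M06-2X/def2-TZVP the order is the same at ωB97M-V/def2-TZVP for 31, the other way round for none and too close to call for none; this pair is among those counted. For a further pair of this class, the gap at ωB97M-V/def2-TZVP is estimated as the gap at M06-2X/def2-TZVP, plus or minus 0.7 kcal/mol in eight cases of ten; against a gap's 0.3 kcal/mol, a barrier's own median move is 2.2 kcal/mol: twice as much or more; how true either level is lies outside these numbers. Worked on this pair: a move of 0.0 kcal/mol, within the 0.7 kcal/mol that eight of ten keep; the pair's order holds: the methyl member has the lower barrier at M06-2X/def2-TZVP and at ωB97M-V/def2-TZVP.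

How often such an estimate holds was counted on some computed cases of the class; for further cases it may hold less often.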